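I start from the drawing: `O=[C:5]=[C:6](F)F.COC(=O)[C:8]#[C:1]C(F)(F)F>>COC(=O)[C:8]1=[C:1](C(F)(F)F)[C:6](F)(F)[C:5]1=O`. C5 is the ketene carbon that carries the oxygen. C6 is bonded to C5 and bears two fluorines. On the alkyne, C8 bears the ester group and C1 bears the trifluoromethyl group. C6-C1 forms. C5-C8 forms. The product holds a ring of four members.

As drawn, from left to right, this step is a [2+2] cycloaddition of a ketene with an alkyne to a cyclobutenone.

I take one saddle point between these two ends and ask three things. How high is it? What becomes of that height when I change the kind of energy? From where do I count it? I fix one convention and work outward from there.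

Unless something else is named, barriers are counted from the separated molecules and given in electronic energy, in the gas phase, at ωB97M-V/def2-TZVP//B3LYP-D3(BJ)/def2-SVP. My first number is a barrier of 13.4 kcal/mol at ωB97M-V/def2-TZVP//B3LYP-D3(BJ)/def2-SVP in the gas phase, in electronic energy, above the separated molecules.

Now I walk through the kinds of energy, one at a time. Zero-point energy comes next, and there the step carries a barrier of 13.6 kcal/mol at ωB97M-V/def2-TZVP//B3LYP-D3(BJ)/def2-SVP in the gas phase, in electronic energy with zero-point energy, above the separated molecules. Enthalpy is my next stop, where I write down a barrier of 13.4 kcal/mol at ωB97M-V/def2-TZVP//B3LYP-D3(BJ)/def2-SVP in the gas phase, in enthalpy, above the separated molecules. Then comes free energy, and here I note a barrier of 26.4 kcal/mol at ωB97M-V/def2-TZVP//B3LYP-D3(BJ)/def2-SVP in the gas phase, in free energy (harmonic, 1 atm), above the separated molecules.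

Low modes need a word. Grimme's treatment gives each vibration an entropy between that of a harmonic oscillator and that of a free rotor, the softer the vibration the closer to the rotor, while zero-point energy and enthalpy stay harmonic. I apply it and write down a barrier of 27.3 kcal/mol at ωB97M-V/def2-TZVP//B3LYP-D3(BJ)/def2-SVP in the gas phase, in free energy (low modes after Grimme, 1 atm), above the separated molecules.

The last switch is the standard state. With harmonic modes I get a barrier of 24.5 kcal/mol at ωB97M-V/def2-TZVP//B3LYP-D3(BJ)/def2-SVP in the gas phase, in free energy (harmonic, 1 M), above the separated molecules. With Grimme's treatment I get a barrier of 25.4 kcal/mol at ωB97M-V/def2-TZVP//B3LYP-D3(BJ)/def2-SVP in the gas phase, in free energy (low modes after Grimme, 1 M), above the separated molecules.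

Now the zero. The two molecules also meet in a complex, and that minimum at the reactant end of the path is a starting point of its own. From there I take a barrier of 17.0 kcal/mol at ωB97M-V/def2-TZVP//B3LYP-D3(BJ)/def2-SVP in the gas phase, in electronic energy, above the complex of the two partners. In free energy the same minimum carries a barrier of 19.6 kcal/mol at ωB97M-V/def2-TZVP//B3LYP-D3(BJ)/def2-SVP in the gas phase, in free energy (harmonic, 1 atm), above the complex of the two partners. Counted from the complex of the two partners the barrier in electronic energy at B3LYP-D3(BJ)/def2-SVP in the gas phase is 5.8 kcal/mol higher than counted from the separated molecules. One caution: in a basis of this size each partner borrows the other's basis functions once the two are close, which lowers the complex and the transition state by a few kcal/mol against the separated molecules (basis-set superposition).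

One question remains: where does the step lead? The path shows a -67.6 kcal/mol reaction energy at B3LYP-D3(BJ)/def2-SVP in the gas phase, in electronic energy, between the minima at the two ends of the path. The calculation reaches a -69.7 kcal/mol reaction energy at ωB97M-V/def2-TZVP//B3LYP-D3(BJ)/def2-SVP in the gas phase, in electronic energy, between the minima at the two ends of the path.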